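`COC[C:9](=[O:2])[CH2:1][SiH3:4]`

The forecaster pictured silicon held between C1 and O2 on seeing `COC[C:9](=[O:2])[CH2:1][SiH3:4]>>COC[C:9]([O:2][SiH3:4])=[CH2:1]`. It reasoned that silicon would hold both partners at once.

As drawn, from left to right, this step is a 1,3-shift of a silyl group from carbon to oxygen.

What must change, as drawn? In the reactant Si4 stands on C1, C1 is joined to C9, and C9 carries O2 as a carbonyl oxygen along with a methoxymethyl group. In the product Si4 stands on O2. Si4-O2 forms and Si4-C1 breaks, C1-C9 rises to a double bond, and C9-O2 drops to a single bond.

How high should the climb be? The forecaster reasoned that the cyclic arrangement would carry a cost of its own. It also argued that the carbonyl pi system would have to be partly disrupted before the new carbon-carbon double bond developed. The forecaster judged that the methoxymethyl group would be mostly a spectator. Its estimate of the barrier would rest on those two costs.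

How long should the two silicon bonds be at the saddle point? The forecaster pictured Si4-C1 stretched from its normal length. It expected Si4-O2 to be still long.

Where should the saddle point stand along the path? The forecaster reasoned that both silicon bonds would be partially formed. It concluded that the transition state would be central.

What does the calculation give for the climb? What follows is free energy (harmonic, 1 M) at M06-2X/def2-TZVP on geometries from B3LYP-D3(BJ)/def2-SVP in the gas phase, with each barrier counted from the minimum at the reactant end of the path, wherever nothing else is named. For this step the calculation gives a barrier of 30.0 kcal/mol at M06-2X/def2-TZVP//B3LYP-D3(BJ)/def2-SVP in the gas phase, in free energy (harmonic, 1 M), above the minimum at the reactant end of the path. The blind forecast of 28.0 kcal/mol for the barrier in free energy (harmonic, 1 M) above the minimum at the reactant end of the path at M06-2X/def2-TZVP//B3LYP-D3(BJ)/def2-SVP in the gas phase came out 2.0 kcal/mol too low, which counts as a hit. Across the whole step the computed result is a reaction energy of -9.5 kcal/mol at M06-2X/def2-TZVP//B3LYP-D3(BJ)/def2-SVP in the gas phase, in free energy (harmonic, 1 M), between the minima at the two ends of the path. The path runs in one stage.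

What are the lengths of the silicon bonds? The two drawn ends supply the reference points, Si4-C1 at 1.90 Å at the reactant end of the path and Si4-O2 at 1.68 Å at the product end of the path. For the breaking bond, the optimised structure has Si4-C1 at 2.25 Å at the transition state. The forecast of 2.25 Å for Si4-C1 came out exactly right, which counts as a hit. For the forming bond, the same structure has Si4-O2 at 1.94 Å. The forecast of 2.05 Å for Si4-O2 came out 0.11 Å too long, which counts as a hit.

What do the atoms carry along the way? The charges are IAO charges and the bond orders are of Wiberg's kind, in the IAO basis, at B3LYP-D3(BJ)/def2-SVP. On silicon the calculation places 0.64 e on Si4 at the reactant end of the path and 0.76 e on Si4 at the transition state. The oxygen has -0.40 e on O2 at the reactant end of the path and -0.50 e on O2 at the transition state. The carbon end has -0.57 e on C1 at the reactant end of the path and -0.52 e on C1 at the transition state.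

How far have the bonds come? The silicon bonds show Si4-O2 with a bond order of 0.44 and Si4-C1 with a bond order of 0.41. The carbon skeleton and its oxygen show C1-C9 with a bond order of 1.37 and C9-O2 with a bond order of 1.37. Si4-O2 stands at 55% of its change in bond order, and Si4-C1 stands at 54% of its change in bond order. The two forming and breaking bonds have made 55% of their change in bond order on average, with a synchronicity of 1.00 at the transition state. The blind forecast that the transition state would be central holds: the saddle point is central.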